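Student: How close can somebody come to the transition state of this cycloaddition with nothing but the drawn structures to go on?

Let us begin with what the forecaster could see, and what was hidden. It had the two reactants and the product as drawn, the list of bonds that change, and the method by which the answer would be obtained. It saw no energy, no length and no bond order. The whole reaction is `C[Si](C)(C)[N:1]=[N+:9]=[N-:8].COC[CH:2]=[CH2:3]>>COC[C@H:2]1[N:8]=[N:9][N:1]([Si](C)(C)C)[CH2:3]1`. To name the players, partner A is `C[Si](C)(C)[N:1]=[N+:9]=[N-:8]`, which bears N1, N8 and N9, and partner B is `[CH2:3]=[CH:2]COC`, which bears C2 and C3. Reading the drawing is free to anybody. Three nitrogen atoms in a row, N1, N9 and N8, meet the two carbon atoms C2 and C3 of a terminal double bond. N1 carries the trimethylsilyl group. C2 carries the methoxymethyl group, and C3 is the unsubstituted methylene end. N1-C3 forms and N8-C2 forms, so a ring of five atoms closes.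

From here the forecast starts. The forecaster reasoned that the ether oxygen would act on the double bond only by an inductive pull. It expected the alkene to behave like a simple monosubstituted olefin, and it expected the silyl azide to behave like an ordinary alkyl azide. The forecaster judged that such a pair would not be strongly polarized in either direction, so that the barrier should lie in the usual range for additions of this kind. On the geometry, the forecaster thought that the bond to the unsubstituted carbon should be the shorter of the two. It expected the bond to the substituted carbon to be the longer one. The forecaster argued that both distances would lie beyond final bond lengths yet inside van der Waals contact, so that the transition state should be central.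

Now to the calculation, geometry before energy. At the saddle point it gives lengths of 2.10 Å for N1-C3 and 2.12 Å for N8-C2 at the transition state. For the finished ring it gives N1-C3 at 1.47 Å at the product end of the path and N8-C2 at 1.49 Å. Lengths are one way to follow a bond, and bond orders are another; here by bond order is meant the Wiberg bond order in the IAO basis, by charge the IAO charge, at B3LYP-D3(BJ)/def2-SVP. On that scale, the bond order of N1-C3 at the transition state, 0.37, and that of N8-C2, 0.38, are about the same. Followed over the whole course, along the path N8-C2 and N1-C3 change together, and the path runs in one stage. As a measure of how much has happened at the top, on average the two forming bonds stand at 38% of their change in bond order at the transition state.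

The height of the climb needs a convention before any value is named: energies are given in electronic energy with zero-point energy at ωB97M-V/def2-TZVP//B3LYP-D3(BJ)/def2-SVP in the gas phase, unless something else is named, and a barrier is counted from the separated molecules. With that settled, the calculation gives a 23.5 kcal/mol barrier in electronic energy with zero-point energy above the separated molecules at ωB97M-V/def2-TZVP//B3LYP-D3(BJ)/def2-SVP in the gas phase. For the overall change it gives a reaction energy of -21.1 kcal/mol in electronic energy with zero-point energy between the separate, relaxed molecules of the two sides at ωB97M-V/def2-TZVP//B3LYP-D3(BJ)/def2-SVP in the gas phase. You may also ask where the cost of the climb sits. The calculation splits it between the two molecules and their contact: the 24.4 kcal/mol of electronic energy to distort partner A, the 8.1 kcal/mol of electronic energy to distort partner B and the electronic interaction energy of -15.9 kcal/mol between them add up to the barrier of 16.6 kcal/mol in electronic energy above the separated molecules at B3LYP-D3(BJ)/def2-SVP in the gas phase.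

That leaves the guesses, one by one. On the height: the blind forecast of 21.0 kcal/mol for the barrier in electronic energy with zero-point energy above the separated molecules at ωB97M-V/def2-TZVP//B3LYP-D3(BJ)/def2-SVP in the gas phase came out 2.5 kcal/mol too low. On the bond to the methylene end: the blind forecast of 2.12 Å for N1-C3 at the transition state came out 0.02 Å too long, which counts as a hit. On the bond to the substituted carbon: the forecast of 2.30 Å for N8-C2 came out 0.18 Å too long. On the place of the saddle point along the path: the blind forecast that the transition state would be central does not hold: this is an early transition state.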